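`Brc1ccc(-c2cc[c:3]([N:9]=[N+:7]=[N-:1])[n:6]c2)cc1`

Let us start with the reactant at the board. You have a pyridine ring, and on one of its carbons, C3, sits an azido group, a chain of three nitrogens: N9 is bonded to C3, N7 stands in the middle and N1 is the free end. Right next to C3 in the ring lies the ring nitrogen N6, which carries no substituent. The remaining group on the ring is the bromophenyl group, on the ring carbon across from C3, and its bromine stands across the phenyl ring from that link. Here is the reaction as drawn: `Brc1ccc(-c2cc[c:3]([N:9]=[N+:7]=[N-:1])[n:6]c2)cc1>>Brc1ccc(-c2cc[c:3]3[n:9][n:7][n:1][n:6]3c2)cc1`.

What do you see when you set the two sides against each other? Count the atoms and you find that nothing has come or gone: the product is an isomer of the reactant, so this is one molecule reorganising itself. Where has the chain gone? Its free end N1 is now bonded to N6, and that is the one new bond of the step: N6-N1 forms, and no bond breaks. Walk round the new ring in the product: C3, N9, N7, N1, N6 and back to C3. That makes a five-membered ring of four nitrogens and one carbon, fused to the six-membered ring, with C3 and N6 shared between the two. What about the formal charges? The reactant carries a plus on N7 and a minus on N1, and the product as drawn carries neither. And the bromophenyl group? It stands on the same ring carbon on both sides of the arrow, and its carbon-bromine bond is untouched. In the reactant, the path from N1 to N6 runs through N7, N9 and C3. So how high is the barrier to this closure?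

Each number in a solvent rests on single points at the gas-phase geometries, in electronic energy at B3LYP-D3(BJ)/def2-SVP, and is set against the gas phase; the barrier is counted from the minimum at the reactant end of the path; up to 0.5 kcal/mol counts as about the same. The calculation finds a barrier of 20.8 kcal/mol in the gas phase for the closure. With the conductor-like model, acetonitrile lowers the barrier by 1.5 kcal/mol; toluene lowers it by 0.8 kcal/mol. With SMD, acetonitrile lowers the barrier by 2.3 kcal/mol; toluene lowers it by 1.4 kcal/mol. For acetonitrile SMD leaves the barrier 0.8 kcal/mol below the conductor-like model's, the larger of the two gaps between the models. By charge is meant the IAO charge. The labelled atoms are the ring carbon C3, the ring nitrogen N6 and the three azido nitrogens N9, N7 and N1, and at them N6-N1 forms, C3-N9 gains double-bond character and N7-N1 falls in bond order. Signs aside, the labelled atoms bear 0.39 e less charge at the transition state than at the reactant end of the path. In every 100 steps computed alike whose labelled atoms bear over 0.10 e less charge, signs aside, at the transition state, acetonitrile in the conductor-like model lowers the barrier in 31, raises it in 34 and leaves it about the same in 35: this step belongs to the 31 with the lower barrier; in SMD acetonitrile lowers this step's barrier.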